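On seeing `CC[C@@H:3](C)[c:2]1[n:7][o:8][c:4](=O)[o:9]1>>CC[C@@H:3](C)[N:7]=[C:2]=[O:9].O=[C:4]=[O:8]` the forecaster thought first of the weak nitrogen-oxygen bond in the ring. The step drawn here, read from left to right, is a loss of carbon dioxide from a dioxazolone to an isocyanate (the Lossen type).

Reading the drawing before anything else. The reactant is a five-membered ring with three heteroatoms and an alkyl group on one ring carbon. Going round it: C2 is bonded to N7 and O9, N7 to O8, O8 to C4, and C4 back to O9, with a carbonyl oxygen outside the ring on C4. C3 hangs on C2 and carries a methyl group, an ethyl group and a hydrogen. Of the drawn bonds, C3-N7 forms, and C3-C2, N7-O8 and C4-O9 break. So C3 moves from carbon onto nitrogen, C2 becomes the central carbon of the isocyanate, and C4 leaves with O8 and its carbonyl oxygen as carbon dioxide. C2-O9 rises to a double bond. O8-C4 rises to a double bond as well.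

The forecaster reasoned that a ring with such a weak link would turn into two very stable cumulenes, and that the step would release a great deal of energy. A large driving force should put the saddle point early, and the transition state should resemble the reactant more than the products. The forecaster expected the ring to open mainly through cleavage of N7-O8. It judged C4-O9 a normal ester-type bond and expected it to be stretched only slightly at the transition state. Loss of carbon dioxide should be pulled along by the developing isocyanate. The forecaster pictured C3-N7 as still long at that point. It reasoned that a secondary carbon with an ethyl and a methyl group would migrate reasonably well, and that this would lower the barrier somewhat. The forecaster inferred its barrier figure from these points, for a thermal decomposition of this kind of ring.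

Note to self for the calculated side: begin at the far end of the path, where the new bond is complete. The path closes with C3-N7 at 1.45 Å at the product end of the path. Back up the path, the optimised structure has C3-N7 at 2.22 Å at the transition state. The forecast of 2.10 Å for C3-N7 was 0.12 Å too short, which counts as a hit.

Over at the carbon dioxide end of the ring, the path opens with C4-O9 at 1.39 Å at the reactant end of the path and arrives at C4-O9 at 2.15 Å at the transition state. The forecast of 1.50 Å for C4-O9 was 0.65 Å too short.

Two drawn bonds remain to look at. The ring cleavage gives N7-O8 at 1.41 Å at the reactant end of the path and then N7-O8 at 1.94 Å at the transition state. The old link to the alkyl group shows C3-C2 at 1.49 Å at the reactant end of the path and then C3-C2 at 1.58 Å at the transition state.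

Next the same bonds as orders. The bond orders are of Wiberg's kind, in the IAO basis and the charges are IAO charges, at B3LYP-D3(BJ)/def2-SVP. Around the migrating carbon there are a bond order of 0.14 for C3-N7 at the transition state and a bond order of 0.79 for C3-C2. In the ring there are a bond order of 0.34 for N7-O8 and a bond order of 0.19 for C4-O9. Put as progress, C3-N7 has covered 13% of the way to its product bond order, and C3-C2 has covered 21% of the way to its product bond order. On the ring side, N7-O8 has covered 65% of the way to its product bond order, and C4-O9 has covered 81% of the way to its product bond order. The guess that the ring would open mainly through N7-O8 does not hold: C4-O9 is further broken at the transition state. The four forming and breaking bonds have made 45% of their change in bond order on average. The blind forecast that the transition state would be early does not hold: the transition state is central.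

Regarding the sequence, along the path N7-O8 changes before C3-N7, and along the path C4-O9 changes before C3-C2. The path has a single stage.

Besides C2-N7, two ring bonds stay on in the products, C2-O9 and O8-C4. They carry a bond order of 1.50 for C2-O9 at the transition state and a bond order of 1.68 for O8-C4. Charges on the two ring oxygens are worth writing down too. The calculation has O9 with a charge of -0.30 e at the reactant end of the path and O9 with a charge of -0.48 e at the transition state. For the other ring oxygen it has O8 with a charge of -0.22 e at the reactant end of the path and O8 with a charge of -0.30 e at the transition state.

Now the energies. Energies are given in electronic energy at ωB97M-V/def2-TZVP//B3LYP-D3(BJ)/def2-SVP in the gas phase, unless something else is named, and a barrier is counted from the reactant at its lowest located minimum. Between the two sides of the drawing stands a -37.0 kcal/mol reaction energy in electronic energy between the separate, relaxed molecules of the two sides at ωB97M-V/def2-TZVP//B3LYP-D3(BJ)/def2-SVP in the gas phase.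

The surroundings come next. Going from the gas phase to the SMD (solvation model based on density) continuum model of acetonitrile at B3LYP-D3(BJ)/def2-SVP, in electronic energy, moves the barrier, counted from the reactant at its lowest located minimum, by 0.9 kcal/mol, which counts as about the same. Going from the gas phase to the SMD (solvation model based on density) continuum model of toluene at B3LYP-D3(BJ)/def2-SVP, in electronic energy, moves the barrier, counted from the reactant at its lowest located minimum, by 0.5 kcal/mol, which counts as about the same.

Finally the climb itself, across the levels. With the saddle point and the minima on both sides kept as optimised at B3LYP-D3(BJ)/def2-SVP, the barrier in electronic energy above the reactant at its lowest located minimum in the gas phase comes to 36.8 kcal/mol at B3LYP-D3(BJ)/def2-SVP, 42.2 kcal/mol at M06-2X/6-311+G(d,p), 44.3 kcal/mol at ωB97X-D/def2-SVP, 41.8 kcal/mol at ωB97X-D/def2-TZVP and 40.9 kcal/mol at ωB97M-V/def2-TZVP. The blind forecast of 30.0 kcal/mol for the barrier in electronic energy above the reactant at its lowest located minimum at ωB97M-V/def2-TZVP//B3LYP-D3(BJ)/def2-SVP in the gas phase was 10.9 kcal/mol too low.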